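What happens to the bonds when this amide meets this alkene, and how high is the barrier of the step?

Read the drawing: `C[NH:7][CH:5]=O.N/[CH:9]=[CH:3]\O>>C[NH:7][CH:3](O)[CH:9](N)[CH:5]=O`. Each molecule brings two reacting atoms. In the amide, N7 bears a methyl group and a hydrogen, and its neighbour C5 is the carbonyl carbon, with its oxygen and one hydrogen. In the alkene, C3 and C9 share the double bond; C3 bears a hydroxyl group and a hydrogen, and C9 bears an amino group and a hydrogen.

In this step, as in every member of its class, a carbon-carbon bond forms, a carbon-nitrogen bond forms, a carbon-nitrogen bond breaks and a carbon-carbon double bond becomes a single bond; the members are steps that start from two molecules, all from a public data set and recomputed here. Of a structure only the changing bonds, and which of them have an atom in common, decide on membership; 10 non-hydrogen atoms is the largest member's size.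

Now put labels on those changes. C5-C9 forms, joining the carbonyl carbon of the amide to the alkene carbon with the amino group. N7-C3 forms, joining the amide nitrogen to the alkene carbon with the hydroxyl group. N7-C5 breaks, parting that nitrogen from the carbonyl carbon. C3-C9 drops to a single bond. At the saddle point, N7, C5, C9 and C3 form a ring of four atoms. The product is an open chain: C3 now bears the methylamino group beside its hydroxyl group, and C9 now bears a formyl group, built from C5, beside its amino group.

B3LYP-D3(BJ)/def2-SVP, gas phase, for energies, geometries and harmonic frequencies alike; in this class two molecules meet at the saddle point, and both barriers count from the separated molecules. At absolute zero the vibrations still hold energy, the zero-point energy; its change up to the saddle point corrects the electronic barrier. The electronic barrier of this step, 41.7 kcal/mol, becomes 43.3 kcal/mol with zero-point energy: the correction amounts to +1.6 kcal/mol. Among 210 steps of this class the correction runs from +0.3 kcal/mol to +1.9 kcal/mol in four cases of five, with +1.1 kcal/mol as its median; the step told here lies inside that range. To estimate a further step of this class, add 1.1 kcal/mol to its electronic barrier and expect to be within 0.8 kcal/mol, as for at least four in five counted steps. Tried on this step: 41.7 kcal/mol and 1.1 kcal/mol add up to 42.8 kcal/mol; the calculation gives 43.3 kcal/mol: 0.5 kcal/mol off, inside the margin.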